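`C[CH:9]=[C:3]=O.CC[CH:7]=[O:4]`

The forecaster pictured a ketene adding across the carbonyl of an aldehyde to close a four-membered lactone ring. It reasoned that the central ketene carbon C3 would be strongly electrophilic and that the carbonyl oxygen O4 would be the nucleophilic partner. The forecaster judged that C9 and C7 would be two carbons of modest reactivity. It expected the carbon-oxygen bond at the saddle point to be only somewhat stretched from its final length. It also expected the carbon-carbon bond to stay long because that bond would close mostly after the saddle. For the barrier the forecaster assumed that no acid would be there to activate the carbonyl. It expected two neutral partners to pay a large entropy loss on coming together, with part of that loss already paid in the complex. It reasoned its way to one committed figure for the free-energy barrier above the complex. The forecaster concluded that the transition state would be central overall, since the carbon-oxygen bond would be well advanced while the ring would still be far from closed.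

Let us now put the structures on the board and write the computed values beside them. Partner A is `C[CH:9]=[C:3]=O`, which bears C3 and C9, and partner B is `CC[CH:7]=[O:4]`, which bears O4 and C7. Two bonds form, C9-C7 and C3-O4. The methyl group stands on C9 and the ethyl group stands on C7. The drawn ring holds C3, C9, C7 and O4, with C3 still bearing its own carbonyl oxygen.

We go to the saddle point, where the calculation has a single imaginary frequency of 454i cm-1. Along the path the bonds change in one stage. The optimised structure has a C9-C7 distance of 2.34 Å at the transition state, and the forecast of 2.45 Å for C9-C7 is 0.11 Å longer than the calculated value and counts as a hit. On the other new bond, the same structure carries a C3-O4 distance of 1.77 Å, and the forecast of 1.85 Å for C3-O4 is 0.08 Å longer than the calculated value and counts as a hit. For the product we write down a C9-C7 distance of 1.55 Å at the product end of the path and a C3-O4 distance of 1.37 Å.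

How does the motion over the saddle divide? Of the stretching of the two forming bonds in the imaginary mode, C9-C7 makes up 24%, and of the stretching of the two forming bonds in the imaginary mode, C3-O4 makes up 76%.

Let us turn from distances to the electrons. Charges are IAO charges and bond orders are Wiberg bond orders in the IAO basis, at B3LYP-D3(BJ)/def2-SVP. On the new bonds, the saddle point has a C9-C7 bond order of 0.29 at the transition state and a C3-O4 bond order of 0.44. On the two bonds already present in the partners, we write a C9-C3 bond order of 1.39 and a C7-O4 bond order of 1.40. C9-C7 has made 30% of its change in bond order, and C3-O4 has made 41% of its change in bond order. On average the two forming bonds stand at 36% of their change in bond order. That brings us to the position of the saddle point on the path. The blind forecast that the transition state would be central does not hold: this is an early transition state.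

We stay with the electrons a moment and watch the atoms of the new carbon-oxygen bond. The path runs from C3 with a charge of 0.42 e at the reactant end of the path to C3 with a charge of 0.44 e at the transition state. For the oxygen it runs from O4 with a charge of -0.39 e at the reactant end of the path to O4 with a charge of -0.40 e at the transition state. Over each whole molecule the calculation assigns a net charge of -0.01 e on partner A at the transition state and a net charge of 0.01 e on partner B at the transition state.

Now we turn to energies: the level is ωB97M-V/def2-TZVP//B3LYP-D3(BJ)/def2-SVP in the gas phase and the energies are given in free energy (harmonic, 1 atm), unless something else is named; a barrier is counted from the complex of the two partners. The frontier orbitals go up on the board next. Partner A has the HOMO of partner A at -6.2 eV at B3LYP-D3(BJ)/def2-SVP and the LUMO of partner A at -1.0 eV at B3LYP-D3(BJ)/def2-SVP. Partner B has the HOMO of partner B at -7.0 eV at B3LYP-D3(BJ)/def2-SVP and the LUMO of partner B at -0.8 eV at B3LYP-D3(BJ)/def2-SVP. The gap from the HOMO of partner B to the LUMO of partner A at B3LYP-D3(BJ)/def2-SVP, 6.0 eV, is larger than the gap from the HOMO of partner A to the LUMO of partner B at B3LYP-D3(BJ)/def2-SVP, 5.5 eV.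

How much energy goes into distorting the two molecules on the way to the saddle? The electronic distortion energy of partner B at B3LYP-D3(BJ)/def2-SVP in the gas phase, 7.9 kcal/mol, is smaller than that of partner A, 20.8 kcal/mol. Next to that stands an electronic interaction energy of -8.4 kcal/mol between the two distorted partners at the transition state at B3LYP-D3(BJ)/def2-SVP in the gas phase.

What about the reaction from end to end? The two minima are separated by a reaction energy in free energy (harmonic, 1 atm) between the minima at the two ends of the path at ωB97M-V/def2-TZVP//B3LYP-D3(BJ)/def2-SVP in the gas phase that comes to -21.8 kcal/mol.

What does a change of medium do to the climb? Going from the gas phase to the SMD (solvation model based on density) continuum model of acetonitrile at B3LYP-D3(BJ)/def2-SVP, in electronic energy, moves the barrier, counted from the separated molecules, by 0.1 kcal/mol, which counts as about the same. Going from the gas phase to the SMD (solvation model based on density) continuum model of toluene at B3LYP-D3(BJ)/def2-SVP, in electronic energy, moves the barrier, counted from the separated molecules, by 0.3 kcal/mol, which counts as about the same.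

Last comes the height of the climb. The barrier in free energy (harmonic, 1 atm) above the complex of the two partners in the gas phase, always with the saddle point and the minima on both sides as optimised at B3LYP-D3(BJ)/def2-SVP, comes to 28.7 kcal/mol at B3LYP-D3(BJ)/def2-SVP, 30.0 kcal/mol at B3LYP-D3(BJ)/def2-TZVP, 32.0 kcal/mol at M06-2X/6-311+G(d,p), 31.4 kcal/mol at M06-2X/def2-TZVP and 30.7 kcal/mol at ωB97M-V/def2-TZVP. The blind forecast of 30.0 kcal/mol for the barrier in free energy (harmonic, 1 atm) above the complex of the two partners at ωB97M-V/def2-TZVP//B3LYP-D3(BJ)/def2-SVP in the gas phase lies 0.7 kcal/mol under the calculated value and counts as a hit.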